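In `C[CH:1]=[N+:6]=[N-:9].C[C:4](C)=[N:2]C(F)(F)F>>C[C@H:1]1[N:6]=[N:9][N:2](C(F)(F)F)[C:4]1(C)C` the bonds to make are C1-C4 and N9-N2, and no bond breaks outright: two bonds form, and the others change in order. As drawn, from left to right, this step is a 1,3-dipolar cycloaddition of a diazo compound to an imine.

Diazo partner, `C[CH:1]=[N+:6]=[N-:9]`: a chain of three atoms, C1, N6 and N9. C1 carries one methyl group and one hydrogen and is doubly bonded to N6. N6 has the formal plus charge. N9, the terminal nitrogen, has the formal minus charge and carries no substituent. Imine partner, `C[C:4](C)=[N:2]C(F)(F)F`: C4 carries two methyl groups and is doubly bonded to N2, and N2 carries the trifluoromethyl group. Neither partner has a ring as drawn, and neither C4 nor N2 has a hydrogen.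

The two ends of the diazo chain, C1 and N9, pair with the two ends of the imine double bond. C1-C4 is the new carbon-carbon bond, between the diazo carbon and the imine carbon. N9-N2 is the new nitrogen-nitrogen bond, between the terminal diazo nitrogen and the imine nitrogen. C1-N6 drops to a single bond, and C4-N2 drops to a single bond. N6-N9 is drawn as a double bond on both sides of the arrow.

The product, `C[C@H:1]1[N:6]=[N:9][N:2](C(F)(F)F)[C:4]1(C)C`, is a neutral five-membered ring with three nitrogens in a row. C1 bears its methyl group and hydrogen and is a stereocentre, drawn as one configuration. C4 bears its two methyl groups, and N2 bears the trifluoromethyl group.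

Electronic energies in the gas phase, barriers from the separated molecules; both levels on geometries from B3LYP-D3(BJ)/def2-SVP. -8.8 kcal/mol: by so much this step's barrier moves from B3LYP/def2-SVP, 18.7 kcal/mol, to B3LYP-D3(BJ)/def2-SVP, 9.9 kcal/mol. For that change the class's median is -8.5 kcal/mol over 46 steps computed alike; eight of ten lie between -10.2 kcal/mol and -6.5 kcal/mol; this step lies inside that span. What to allow for on a next step of this class computed alike: 2.0 kcal/mol around the barrier at B3LYP/def2-SVP with the class's median added, as in eight of ten or more of these steps. For this step too the sum came within the allowance: 10.2 kcal/mol, 0.3 kcal/mol from its barrier at B3LYP-D3(BJ)/def2-SVP; taken as it is, the barrier at B3LYP/def2-SVP misses that at B3LYP-D3(BJ)/def2-SVP by 8.8 kcal/mol; this step is one of the 46 steps counted.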